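`N#CC[N:5]=[N+:7]=[N-:3].CC[C:6]#[C:9]C(=O)OC`

Two bonds have to be made here, N5-C6 and N3-C9, and no bond is broken outright. The partners are the azide `N#CC[N:5]=[N+:7]=[N-:3]` and the alkyne `CC[C:6]#[C:9]C(=O)OC`. The product is the triazole `CC[c:6]1[n:5](CC#N)[n:7][n:3][c:9]1C(=O)OC`.

Reading the drawings is simple enough. N5 is the azide nitrogen that carries the cyanomethyl group, N7 is the middle nitrogen with the formal positive charge, and N3 is the terminal nitrogen with the formal negative charge. On the alkyne, C6 bears the ethyl group and C9 bears the methyl ester group. N5 ends up attached to C6, and N3 to C9, so the ethyl group and the cyanomethyl group become neighbours on the new ring. The ring as drawn in the product has five members: N5, N7, N3, C9 and C6. The triple bond C6-C9 is left as a ring bond of the triazole, and the two nitrogen-nitrogen links of the azide stay in place as ring bonds too.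

That leaves the things a drawing cannot tell. Where along the path does the transition state lie? How long are the two new bonds there, and what does it cost to get there? Do the two new bonds close as a pair or one after the other?

Some bookkeeping is needed at this stage. For the energies, barriers are counted from the complex of the two partners; unless something else is named they are given in electronic energy, in the gas phase, at B3LYP-D3(BJ)/def2-SVP. For the bonding, charges are IAO charges and bond orders are Wiberg bond orders in the IAO basis.

The top of the energy profile is the place to look at the five reacting atoms, which form a ring there, and at the two gaps between nitrogen and carbon. In the calculation, at 30% of the stretch of the path in which the bonds change the electronic energy at B3LYP-D3(BJ)/def2-SVP in the gas phase is 22.4 kcal/mol above the complex of the two partners, with N5-C6 at 2.16 Å (bond order 0.28), N3-C9 at 2.23 Å (0.27). The height of this hill is a barrier in electronic energy above the complex of the two partners at B3LYP-D3(BJ)/def2-SVP in the gas phase that comes to 22.4 kcal/mol. With the energy redone on the same geometry, one finds a barrier in electronic energy above the complex of the two partners at ωB97M-V/def2-TZVP//B3LYP-D3(BJ)/def2-SVP in the gas phase that comes to 24.1 kcal/mol.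

Next comes the question of sequence, which matters for whether anything open-chain is worth thinking about on the way. The computed bond orders settle it: along the path N3-C9 and N5-C6 change together.

What remains is the product end of the path. There the points to check are the two bonds between nitrogen and carbon and the energy relative to the starting complex. Close to the finished triazole, at 97% of the stretch of the path in which the bonds change the electronic energy at B3LYP-D3(BJ)/def2-SVP in the gas phase is 41.7 kcal/mol below the complex of the two partners, with N5-C6 at 1.44 Å (bond order 1.16), N3-C9 at 1.41 Å (1.24).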